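Let us look at what sits on the reacting atoms in `C/[N+:5]([CH2-:7])=[CH:1]/[C:9](C)=O.FC(F)(F)[C:3]#[CH:4]>>C[N:5]1[CH2:7][CH:4]=[C:3](C(F)(F)F)[C@@H:1]1[C:9](C)=O`. C1 carries the acetyl group, C7 is a bare methylene end, N5 bears a methyl group, and C3 of the alkyne `[CH:4]#[C:3]C(F)(F)F` bears the trifluoromethyl group. Now we swap one thing: in `[CH2-:7]/[N+:5](C)=[CH:1]\c1ccc(F)cc1` a 4-fluorophenyl group stands on C1 in place of the acetyl group. C1-C3 and C7-C4 are the two bonds that form, so the group we changed sits directly on an atom that gains a bond.

The forecaster reasoned that the ylide would be the electron-rich partner, with its occupied orbital meeting the empty orbital of the alkyne. It reasoned that the acetyl group would draw charge onto its oxygen and lower that occupied orbital. The 4-fluorophenyl group was thought to leave the carbon ends fairly nucleophilic. The forecaster argued that the acetyl ylide would give up more ground-state conjugation as C1 pyramidalized. The forecaster expected the 4-fluorophenyl member to have the lower barrier, and it guessed at the size of the gap as well.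

Unless something else is named, barriers are counted from the separated molecules and given in electronic energy, in the gas phase, at ωB97M-V/def2-TZVP//B3LYP-D3(BJ)/def2-SVP. The blind forecast that the 4-fluorophenyl member would have the lower barrier holds: the barrier in electronic energy above the separated molecules at ωB97M-V/def2-TZVP//B3LYP-D3(BJ)/def2-SVP in the gas phase for the 4-fluorophenyl member, -3.8 kcal/mol, is lower than that for the acetyl member, 0.2 kcal/mol. From one member to the other, the barrier in electronic energy above the separated molecules at ωB97M-V/def2-TZVP//B3LYP-D3(BJ)/def2-SVP in the gas phase of the 4-fluorophenyl member lies 4.0 kcal/mol below that of the acetyl member. The blind forecast of 2.5 kcal/mol for the gap by which the 4-fluorophenyl member would lie below the other, both barriers taken in electronic energy above the separated molecules at ωB97M-V/def2-TZVP//B3LYP-D3(BJ)/def2-SVP in the gas phase, came out 1.5 kcal/mol too small, which counts as a hit.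

Let us turn to the transition states. Bond orders are Wiberg bond orders in the IAO basis, at B3LYP-D3(BJ)/def2-SVP. The group we changed sits on C1. The next bond to ask about is C1-C3. The share of its change in bond order that C1-C3 has made at the transition state of the 4-fluorophenyl member, 11%, is smaller than that at the transition state of the acetyl member, 17%. The other new bond is C7-C4, at the methylene end. The share of its change in bond order that C7-C4 has made at the transition state of the 4-fluorophenyl member, 16%, is smaller than that at the transition state of the acetyl member, 22%. At the transition state of the 4-fluorophenyl member, C7-C4 and C1-C3 are about equally far along.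

Taking the two new bonds as a pair, the mean share of their change in bond order that the two forming bonds have made at the transition state of the acetyl member, 20%, is larger than that at the transition state of the 4-fluorophenyl member, 13%. The transition state is early in both members. How evenly do they change? The synchronicity at the transition state of the acetyl member, 0.86, and that at the transition state of the 4-fluorophenyl member, 0.84, are about the same.

And where does the step end? The reaction energy in electronic energy between the separate, relaxed molecules of the two sides at ωB97M-V/def2-TZVP//B3LYP-D3(BJ)/def2-SVP in the gas phase for the acetyl member, -78.0 kcal/mol, is higher than that for the 4-fluorophenyl member, -94.2 kcal/mol.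

And the barriers at the level of the geometries? The barrier in electronic energy above the separated molecules at B3LYP-D3(BJ)/def2-SVP in the gas phase for the 4-fluorophenyl member, -6.6 kcal/mol, is lower than that for the acetyl member, -3.8 kcal/mol.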